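Both reactions start from the same skeleton: a six-membered ring with one sulfur atom, two ring double bonds and two methyl groups on the carbon next to sulfur. Both also do the same thing to it, as drawn here for the ethyl member: `CC[C:8]1=[CH:3][S:7][C:6](C)(C)[CH:1]=[CH:4]1>>CC/[C:8]([CH:3]=[S:7])=[CH:4]/[CH:1]=[C:6](C)C`. S7-C6 breaks, and the ring opens to a chain with a carbon-sulfur double bond at its end. S7-C3, C4-C8 and C6-C1 each rise to a double bond, while C1-C4 and C8-C3 each drop to a single bond.

What differs is the group on C8: ethyl in `CCC1=CSC(C)(C)C=C1`, 2-pyridyl in `C[C:6]1(C)[CH:1]=[CH:4][C:8](c2ccccn2)=[CH:3][S:7]1`. C8 is neither end of the breaking bond nor an atom bonded to either end: C3 stands between C8 and S7, and C4 and C1 stand between C8 and C6. C8 does belong to C4-C8 and C8-C3, though. A sceptic wants three things settled before saying anything. Does a group at this distance from S7-C6 change the barrier at all? Does the breaking bond look different at the saddle point? And does the end of the step differ?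

The energies need a convention: read every energy as electronic energy at ωB97M-V/def2-TZVP on geometries from B3LYP-D3(BJ)/def2-SVP in the gas phase unless the sentence names something else, and every barrier as measured from the reactant at its lowest located minimum. With that settled, the calculation finds that from the ethyl member to the 2-pyridyl member the barrier in electronic energy above the reactant at its lowest located minimum at ωB97M-V/def2-TZVP//B3LYP-D3(BJ)/def2-SVP in the gas phase goes down by 1.9 kcal/mol, from 32.9 kcal/mol to 31.0 kcal/mol.

The bond to inspect next is S7-C6, the one drawn as breaking. How long has it become? In the optimised structures, S7-C6 at the transition state of the 2-pyridyl member, 2.72 Å, is longer than that bond at the transition state of the ethyl member, 2.64 Å. A distance alone leaves open how much of a bond has gone. Bond order is the measure for that, and by bond order is meant the Wiberg bond order in the IAO basis, at B3LYP-D3(BJ)/def2-SVP. In the calculation, S7-C6 has covered 74% of the way to its product bond order at the transition state of the ethyl member, and S7-C6 has covered 79% of the way to its product bond order at the transition state of the 2-pyridyl member. Placed on the path, the transition state is late in both members.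

That leaves the end of the step, the open chain. For these chains, the reaction energy in electronic energy between the reactant and the product, each at its lowest located minimum at ωB97M-V/def2-TZVP//B3LYP-D3(BJ)/def2-SVP in the gas phase for the ethyl member, 17.5 kcal/mol, is lower than that for the 2-pyridyl member, 20.7 kcal/mol.

One check remains: are the two members ordered alike when the energies come from the method that made the geometries? There, the barrier in electronic energy above the reactant at its lowest located minimum at B3LYP-D3(BJ)/def2-SVP in the gas phase for the ethyl member, 24.5 kcal/mol, is higher than that for the 2-pyridyl member, 23.2 kcal/mol.

Does the S7-C6 distance at the transition state go along with the barrier here?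

In this pair the lower barrier in electronic energy above the reactant at its lowest located minimum at ωB97M-V/def2-TZVP//B3LYP-D3(BJ)/def2-SVP in the gas phase goes with the longer S7-C6 distance at the transition state.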